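In `CC(C)[C:2](=[O:6])[CH:8]=[C:10]=[O:5].[CH:4]#[CH:7]>>CC(C)[c:2]1[o:6][cH:4][cH:7][c:10](=[O:5])[cH:8]1`, the groups on and next to the reacting atoms can be read straight off the drawing. In the ketene `CC(C)[C:2](=[O:6])[CH:8]=[C:10]=[O:5]`, C2 carries an isopropyl group and is doubly bonded to O6; C8, its neighbour, carries one hydrogen; C10 carries no hydrogen and is doubly bonded to both C8 and O5. In the alkyne `[CH:4]#[CH:7]`, C4 and C7 are joined by a triple bond and each carries one hydrogen, with no other substituent on either carbon. The product is `CC(C)[c:2]1[o:6][cH:4][cH:7][c:10](=[O:5])[cH:8]1`, in which the isopropyl group stands on C2 and O5 stands on C10.

The step drawn here, read from left to right, is a [4+2] cycloaddition of an alpha-oxoketene with an alkyne to a 4H-pyran-4-one.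

The ketene supplies a chain of four atoms to the new ring, running O6, C2, C8, C10, and the alkyne supplies two, C4 and C7. The ends of that chain, O6 and C10, are the atoms that take up the alkyne. Two bonds form: O6-C4 joins the ketone oxygen to one alkyne carbon, and C10-C7 joins the central ketene carbon to the other. As drawn, the two alkyne carbons are alike, and only their labels tell them apart. No bond breaks, and every atom of the two reactants ends up in the product. Within the chain, O6-C2 drops to a single bond, C2-C8 rises to a double bond and C8-C10 drops to a single bond. C4-C7, a triple bond in the alkyne, is a double bond in the product. The product ring has six atoms, five carbons and one oxygen. O6 is bonded to C2 and C4 there, and C10, bonded to C7 and C8, is the ketone carbon of the ring and bears O5. At the new O6-C4 bond, the isopropyl group stands on C2, the neighbour of O6, and C4 bears its hydrogen. At the new C10-C7 bond, the neighbour of C10 is C8 with its hydrogen, and C7 bears its own hydrogen.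

How far a bond has come means the share that it has made of its change in Wiberg bond order between the path's two ends; energies are electronic, at B3LYP-D3(BJ)/def2-SVP, in the gas phase, counted from the complex of the two partners. The barrier comes to 19.8 kcal/mol, the reaction energy to -60.2 kcal/mol. At the saddle point O6-C4 measures 2.17 Å (bond order 0.20) and C10-C7 measures 2.11 Å (bond order 0.31). At the saddle point the two forming bonds have come 23% of their way on the mean; its class, 244 steps computed alike, has a median of 24%, with eight of ten from 15% to 27%: this step lies inside that span. Halved at the median of their reaction energies, -58.4 kcal/mol, these steps show a median of 23% at the saddle points of the more downhill half and of 25% in the other half: in this class the bonds have come less far at the saddle points of the more downhill steps; this step is of the more downhill half. Its class beside two others computed alike, in the order of their median reaction energies; each gives that median and the median of how far the bonds have come at the saddle points: this step's own class, 244 steps: -58.4 kcal/mol, 24%; 153 steps of the kind a hetero-Diels-Alder reaction of a heterodiene with an alkene: -28.7 kcal/mol, 36%; 76 steps of the kind a 1,3-dipolar cycloaddition of nitrous oxide to an alkene: +0.9 kcal/mol, 42%. Over the steps of this step's class the bond in O6-C4's place is the further along at the saddle point in 0 of every 100, the one in C10-C7's place in 67; in 33 the two are level or no call can be made; for this step no call can be made. On a next step of this step's class allow for 9 points to either side of the class's median: eight of ten or more of its steps lie within that; less far the more downhill that next step is. At the more reliable ωB97M-V/def2-TZVP the median reaction energy for the 1,3-dipolar cycloaddition of nitrous oxide to an alkene would be about -5 kcal/mol in place of +0.9 kcal/mol, so over half of the steps counted for it are downhill, not uphill.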